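Two bonds have to change in `Clc1ccc(-c2ccc[c:4]([N+:1]#[C-:9])c2)cc1>>Clc1ccc(-c2ccc[c:4]([C:9]#[N:1])c2)cc1`: C4-C9 forms and C4-N1 breaks. As drawn, from left to right, this step is a rearrangement of an isocyanide to a nitrile. Now look at what stays. N1 and C9 remain joined on both sides of the arrow, and the ring with the chlorine is untouched. What is different, then? On the left, C4 carries N1, with a formal plus on N1 and a formal minus on C9. On the right, C4 carries C9, N1 stands at the end of the chain, and neither atom bears a formal charge. So the two-atom unit stays in one piece and changes the atom by which it hangs on C4.

Where do the structures come from? The saddle point and the minima on both sides were optimised at B3LYP-D3(BJ)/def2-SVP, the geometry's own level. Every other level you meet in this case is a single point on those same structures.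

That leaves two questions open. How high is the barrier to this step? And how far does that number differ from one level to the next?

Unless something else is named, an energy here is an electronic energy at B3LYP-D3(BJ)/def2-SVP in the gas phase, and a barrier is counted from the reactant at its lowest located minimum. Start with the optimisation itself: the calculation gives a barrier of 42.2 kcal/mol in electronic energy above the reactant at its lowest located minimum at B3LYP-D3(BJ)/def2-SVP in the gas phase.

What do the single points say? The first brings you a barrier of 38.7 kcal/mol in electronic energy above the reactant at its lowest located minimum at B3LYP/6-31G(d)//B3LYP-D3(BJ)/def2-SVP in the gas phase. Move on to the second, and you reach a barrier of 38.1 kcal/mol in electronic energy above the reactant at its lowest located minimum at M06-2X/def2-TZVP//B3LYP-D3(BJ)/def2-SVP in the gas phase. And the third? There you find a barrier of 38.9 kcal/mol in electronic energy above the reactant at its lowest located minimum at ωB97X-D/def2-TZVP//B3LYP-D3(BJ)/def2-SVP in the gas phase.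

Now turn to the two ends of the step, the isocyanide and the nitrile. Begin again with the optimisation, which gives a -19.2 kcal/mol reaction energy in electronic energy between the separate, relaxed molecules of the two sides at B3LYP-D3(BJ)/def2-SVP in the gas phase. The first single point comes with a -21.5 kcal/mol reaction energy in electronic energy between the separate, relaxed molecules of the two sides at B3LYP/6-31G(d)//B3LYP-D3(BJ)/def2-SVP in the gas phase. For the second you have a -19.2 kcal/mol reaction energy in electronic energy between the separate, relaxed molecules of the two sides at M06-2X/def2-TZVP//B3LYP-D3(BJ)/def2-SVP in the gas phase. The third carries a -20.3 kcal/mol reaction energy in electronic energy between the separate, relaxed molecules of the two sides at ωB97X-D/def2-TZVP//B3LYP-D3(BJ)/def2-SVP in the gas phase.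

Back to the barrier. Lay each single point beside the number you began with, in the same order as before. What separates the first from it? Going from B3LYP-D3(BJ)/def2-SVP to B3LYP/6-31G(d)//B3LYP-D3(BJ)/def2-SVP, in electronic energy in the gas phase, lowers the barrier, counted from the reactant at its lowest located minimum, by 3.4 kcal/mol. And the second? Going from B3LYP-D3(BJ)/def2-SVP to M06-2X/def2-TZVP//B3LYP-D3(BJ)/def2-SVP, in electronic energy in the gas phase, lowers the barrier, counted from the reactant at its lowest located minimum, by 4.1 kcal/mol. For the third, going from B3LYP-D3(BJ)/def2-SVP to ωB97X-D/def2-TZVP//B3LYP-D3(BJ)/def2-SVP, in electronic energy in the gas phase, lowers the barrier, counted from the reactant at its lowest located minimum, by 3.2 kcal/mol.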